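What sits at the reacting atoms in `C/[N:9]=[C:2](\CC#N)[O:8][C:1](C)=O>>C[N:9]([C:2](CC#N)=[O:8])[C:1](C)=O`? On the left stands a single molecule. C2 bears a cyanomethyl group, a double bond to N9 and a single bond to O8. N9 carries a methyl group. O8 joins C2 to C1, the carbonyl carbon of an acetyl group, and C1 also bears its own methyl group and its carbonyl oxygen.

As drawn, from left to right, this step is a Mumm rearrangement.

Which bonds are made and lost between the labelled atoms? N9-C1 forms. O8-C1 breaks. The acetyl group stands on O8 on the left and on N9 on the right, attached through C1 in both molecules.

What happens between C2 and its two neighbours? C2-O8 rises to a double bond, and C2-N9 drops to a single bond.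

What is new in the product? N9 now bears three carbons, those of its methyl group, C1 and C2, and stands between two carbonyl groups. O8 is the carbonyl oxygen of C2.

B3LYP-D3(BJ)/def2-SVP, gas phase, for energies, geometries and harmonic frequencies alike; in this class one molecule passes through the saddle point, and both barriers count from the reactant at its lowest located minimum. The zero-point energy is the vibrational energy left at absolute zero; the saddle point's share less the starting point's is added to the electronic barrier. -0.8 kcal/mol: that is the correction of this step, whose barrier is 19.3 kcal/mol in electronic energy and 18.5 kcal/mol with zero-point energy. Counted over 155 of the class's steps, the correction has a median of -0.8 kcal/mol; the middle four fifths reach from -1.1 kcal/mol to -0.6 kcal/mol; the step told here lies inside that range. Take 0.8 kcal/mol off a further step's electronic barrier to estimate its barrier with zero-point energy; of the class's counted steps at least four in five lay within the margin, 0.3 kcal/mol. For this step the median correction gives 18.5 kcal/mol, the computed barrier 18.5 kcal/mol: a gap of 0.0 kcal/mol, inside the margin.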